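Look at the reactant as drawn, `O=[CH:9][N:8](O)[CH2:4][OH:5]`, and see what sits on the nitrogen. N8 carries three groups: a formyl group through C9, a hydroxyl group, and a hydroxymethyl arm in which C4 holds the hydroxyl oxygen O5. The products are `O[N:8]=[CH2:4]` and `O=[CH:9][OH:5]`. What has to happen to get there? C9-O5 forms, N8-C9 breaks, C4-O5 breaks, and C4-N8 rises to a double bond. Count the reacting atoms, O5, C4, N8 and C9, and you find a ring of four.

What would you expect from that picture alone? A forecaster who saw only the structures reasoned that a ring of four atoms should give poor orbital alignment, and it expected the barrier to be set by that constraint. The forecaster thought that the lone pair on nitrogen would help push out the departing oxygen once the new carbon-oxygen bond was developing. It expected the attack of O5 on C9 to come first, with C4-O5 lengthening only after the new bond had largely formed. The forecaster pictured a first stage of addition and a second stage of fragmentation, passing through a single saddle. The saddle itself should sit midway in overall geometry.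

Now walk the path. You need two conventions. On the energies, barriers are counted from the minimum at the reactant end of the path; unless something else is named they are given in electronic energy, in the gas phase, at B3LYP-D3(BJ)/def2-SVP. On the bonding, the charges are IAO charges and the bond orders are of Wiberg's kind, in the IAO basis.

Where do the three bonds of the ring stand at the start of the stretch? The calculation gives a clear view of the molecule there: 1% into the stretch of the path in which the bonds change, the electronic energy at B3LYP-D3(BJ)/def2-SVP in the gas phase stands at 15.8 kcal/mol above the minimum at the reactant end of the path; C9-O5 is 2.34 Å long (bond order 0.03), N8-C9 is 1.41 Å long (1.08), C4-O5 is 1.41 Å long (0.98).

How high is the top? For the saddle point the calculation gives a barrier of 59.7 kcal/mol in electronic energy above the minimum at the reactant end of the path at B3LYP-D3(BJ)/def2-SVP in the gas phase. A second level on the same geometry gives a barrier of 60.2 kcal/mol in electronic energy above the minimum at the reactant end of the path at ωB97M-V/def2-TZVP//B3LYP-D3(BJ)/def2-SVP in the gas phase. On the height, then: the blind forecast of 42.0 kcal/mol for the barrier in electronic energy above the minimum at the reactant end of the path at B3LYP-D3(BJ)/def2-SVP in the gas phase came out 17.7 kcal/mol too low.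

Where on the path is that top? According to the calculation, the transition state comes at 40% of the stretch of the path in which the bonds change. On the position: the blind forecast that the transition state would be central holds: judged by how far the bond changes have come, the transition state is central.

Do the bonds change one by one? Here you can look at the point where each bond reaches its midpoint of change. In the calculation, C4-O5 is half changed at 37% of the stretch of the path in which the bonds change, and C9-O5 is half changed at 43% of that stretch. For the amide link, N8-C9 is half changed at 46% of that stretch. On the sequence: the blind forecast that C9-O5 would change before C4-O5 along the path has the numbers leaning against it: they put C4-O5 ahead, though not by enough on every measure for a firm call. On the shape of the path: the forecast that the path would run in two stages does not hold: the path runs in one stage.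

Now look at the far end of the stretch and ask what is left of the four-membered ring. Check the new carbon-oxygen bond and the two old links in turn, and note the energy at which the two fragments stand. The calculation places the atoms as follows: 100% into the stretch of the path in which the bonds change, the electronic energy at B3LYP-D3(BJ)/def2-SVP in the gas phase stands at 8.6 kcal/mol above the minimum at the reactant end of the path; C9-O5 is 1.34 Å long (bond order 1.11), N8-C9 is 2.43 Å long (0.06), C4-O5 is 3.01 Å long (0.00).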